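The bonds to be made and broken are named by the labels of `FC(F)(F)C[C:3]#[CH:7].C[S:9][OH:8]>>C[S@:9]([C:3](CC(F)(F)F)=[CH2:7])=[O:8]`: C7-H8 and C3-S9 form, and O8-H8 breaks. The step drawn here, read from left to right, is a syn addition of a sulfenic acid to an alkyne over five centres, giving the vinyl sulfoxide. The alkyne is `[CH:7]#[C:3]CC(F)(F)F`, with a triple bond between C7 and C3. C7 is the terminal carbon and carries one hydrogen. C3 is the internal carbon and carries a methylene group, and that methylene group is bonded in turn to a trifluoromethyl group. The sulfenic acid is `C[S:9][OH:8]`. Its sulfur atom, S9, carries a methyl group and a single bond to O8, and O8 carries H8. Of the two alkyne carbons, the substituted one, C3, receives S9, and the terminal one, C7, receives H8. In the product, the link between C7 and C3 is drawn as a double bond, and C7 is a methylene end bearing two hydrogens, one of them the former H8. C3 now bears S9 beside its methylene group. O8 has lost its hydrogen and is drawn doubly bonded to S9, which carries the methyl group, O8 and C3 and is drawn as a stereocentre with one definite configuration. In the steps of this class two molecules meet at the saddle point; either barrier is a height above the separated molecules; energies, harmonic frequencies and geometries are from B3LYP-D3(BJ)/def2-SVP, each gas ideal, 1 atm, 298.15 K. From electronic to Gibbs free energy a barrier adds three changes: zero-point energy, thermal enthalpy, and entropy times minus the temperature. This step shows 7.2 kcal/mol as electronic barrier and 17.7 kcal/mol in free energy, hence a correction of +10.5 kcal/mol. By itself the entropy term is +12.6 kcal/mol: two molecules that moved freely are one unit at the saddle point, and that motion is now vibration. A median correction of +10.7 kcal/mol comes from 338 counted steps of the class; the range +9.4 kcal/mol to +12.2 kcal/mol covers four of five; the step told here lies inside that range. An estimate for a further step of the class: its electronic barrier and 10.7 kcal/mol on top, give or take 1.5 kcal/mol; at least four counted steps in five bear that out. For this step the sum is 17.9 kcal/mol, the computed barrier 17.7 kcal/mol: a gap of 0.2 kcal/mol, inside the margin.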